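A forecaster who saw only the structures would ask first which atoms had to travel, and would note the absence of any catalyst or metal. The reaction as drawn is `C[C@@H:6](c1ncco1)[OH:3].CC/[CH:8]=[N:7]/C>>C[C:6](c1ncco1)=[O:3].CC[CH2:8][NH:7]C`. As drawn, from left to right, this step is an uncatalysed transfer of two hydrogens from an alcohol to an imine. Partner A is `C[C@H:6]([OH:3])c1ncco1`, which bears H3, H6, O3 and C6, and partner B is `CC/[CH:8]=[N:7]/C`, which bears N7 and C8.

Before any number, what does the drawing settle, and what does it leave open? C6 carries a methyl group, the oxazole ring, O3 and H6, and O3 carries H3. In partner B, C8 carries an ethyl group and a double bond to N7, and N7 carries a methyl group. H6-C6 and O3-H3 break, H6-C8 and H3-N7 form, C6-O3 rises to a double bond and C8-N7 drops to a single bond. The drawing leaves open how much all this costs and how far each bond has come at the saddle point.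

The forecaster reasoned that both hydrogens would travel in the same transition state, with H3 going to N7 as a proton and H6 going to C8 as a hydride. The forecaster argued that two bonds breaking and two forming in one passage would give the barrier its height. It reasoned that conjugation between the oxazole ring and the forming carbonyl should help the hydride leave C6 and should keep the barrier a little under that of simple aliphatic partners. The forecaster expected the transfer to N7 to be somewhat advanced at the transition state, and it expected the hydride to be partway across. The forecaster concluded that a transition state with both transfers partway would be central.

How high is the step, and how far apart do its two ends lie? What follows is electronic energy at ωB97M-V/def2-TZVP on geometries from B3LYP-D3(BJ)/def2-SVP in the gas phase, with each barrier counted from the separated molecules, wherever nothing else is named. For the overall change the calculation gives a -4.1 kcal/mol reaction energy between the separate, relaxed molecules of the two sides, in electronic energy at ωB97M-V/def2-TZVP//B3LYP-D3(BJ)/def2-SVP in the gas phase. The next thing to know is the height of the saddle point. The barrier in electronic energy above the separated molecules in the gas phase, always with the saddle point and the minima on both sides as optimised at B3LYP-D3(BJ)/def2-SVP, comes to 18.9 kcal/mol at B3LYP-D3(BJ)/def2-SVP, 19.9 kcal/mol at B3LYP-D3(BJ)/6-31G(d), 30.9 kcal/mol at M06-2X/def2-TZVP, 22.9 kcal/mol at PBE0-D3(BJ)/def2-TZVP and 29.9 kcal/mol at ωB97M-V/def2-TZVP. The blind forecast of 29.0 kcal/mol for the barrier in electronic energy above the separated molecules at ωB97M-V/def2-TZVP//B3LYP-D3(BJ)/def2-SVP in the gas phase lies 0.9 kcal/mol under the calculated value and counts as a hit.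

Does a surrounding continuum move that barrier? The barrier, counted from the separated molecules, moves by 0.0 kcal/mol on the way from the gas phase into the SMD (solvation model based on density) continuum model of acetonitrile, at B3LYP-D3(BJ)/def2-SVP, in electronic energy: the two values count as about the same. And in the other medium? The barrier, counted from the separated molecules, moves by 0.3 kcal/mol on the way from the gas phase into the SMD (solvation model based on density) continuum model of toluene, at B3LYP-D3(BJ)/def2-SVP, in electronic energy: the two values count as about the same.

Now the geometry, which an energy alone cannot give. What has to be known here is how far each hydrogen stands from its old and its new partner. For the hydrogen arriving on nitrogen, the optimised structure has H3-N7 at 1.11 Å at the transition state, beside H3-N7 at 1.02 Å at the product end of the path. The blind forecast of 1.30 Å for H3-N7 at the transition state is 0.19 Å longer than the calculated value. The hydrogen leaving C6 starts out with H6-C6 at 1.11 Å at the reactant end of the path and then shows H6-C6 at 1.27 Å at the transition state. The forecast of 1.35 Å for H6-C6 is 0.08 Å longer than the calculated value and counts as a hit.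

Each hydrogen has a second bond to inspect. H3 begins with O3-H3 at 0.99 Å at the reactant end of the path and then shows O3-H3 at 1.46 Å at the transition state. On the side of C8, H6 shows H6-C8 at 1.54 Å, beside H6-C8 at 1.12 Å at the product end of the path.

What does it cost each partner to take up this geometry, and what comes back between them? The 76.9 kcal/mol of electronic energy to distort partner A, the 11.4 kcal/mol of electronic energy to distort partner B and the electronic interaction energy of -69.4 kcal/mol between them add up to the barrier of 18.9 kcal/mol in electronic energy above the separated molecules at B3LYP-D3(BJ)/def2-SVP in the gas phase.

Lengths alone leave open how far each bond has come, so bond orders are needed. Bond orders are Wiberg bond orders in the IAO basis and charges are IAO charges, at B3LYP-D3(BJ)/def2-SVP. How much charge moves between the partners? Partner A has taken up 0.09 e of charge at the transition state, and partner B has given up 0.09 e of charge at the transition state. At the saddle point, the bond order of H3-N7 at the transition state, 0.66, is larger than that of H6-C8, 0.31, and the bond order of H6-C6 at the transition state, 0.59, is larger than that of O3-H3, 0.23. How far has each bond come, then? For the two bonds to H3, O3-H3 stands at 70% of its change in bond order at the transition state, and H3-N7 stands at 69% of its change in bond order. For the two bonds to H6, H6-C6 stands at 36% of its change in bond order, and H6-C8 stands at 34% of its change in bond order. As for the sequence, along the path O3-H3 changes before H6-C6, and along the path H3-N7 changes before H6-C6. On average the four forming and breaking bonds stand at 52% of their change in bond order at the transition state. The blind forecast that the transition state would be central holds: this is a central transition state.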